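What sits on the reacting atoms in `Clc1ccc([N:5]=[N+:7]=[N-:4])cc1.CO[C:2]#[C:8]C>>CO[c:2]1[n:4][n:7][n:5](-c2ccc(Cl)cc2)[c:8]1C`? The alkyne carbon C2 bears a methoxy group, and C8 bears a methyl group. N5 carries the phenyl ring with its para chlorine, N7 is the central azide nitrogen, and N4 is the terminal one. Two bonds form, N5-C8 and N4-C2. The drawn product holds a five-membered ring of three nitrogens and two carbons.

As drawn, from left to right, this step is a 1,3-dipolar cycloaddition of an azide to an alkyne.

What might be said from these structures alone? The forecaster reasoned that the methoxy lone pair pushes density onto C8. The forecaster mistook N5 for the electrophilic azide end, which is in fact the terminal N4, and argued that C8 is the nucleophilic alkyne carbon. On that mistaken view of the azide, pairing N5 with C8 should be the favoured orientation and should trim the barrier. The forecaster judged that bending the linear azide and alkyne is costly and that both substituted alkyne carbons must bend away. The forecaster reasoned that two pi bonds are traded for two sigma bonds and that an aromatic triazole ring appears.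

How high is the barrier, and above what? A number needs its terms stated: what follows is electronic energy at ωB97M-V/def2-TZVP on geometries from B3LYP-D3(BJ)/def2-SVP in the gas phase, with each barrier counted from the separated molecules, wherever nothing else is named. The calculation finds a 22.8 kcal/mol barrier at ωB97M-V/def2-TZVP//B3LYP-D3(BJ)/def2-SVP in the gas phase, in electronic energy, above the separated molecules. The blind forecast of 22.0 kcal/mol for the barrier in electronic energy above the separated molecules at ωB97M-V/def2-TZVP//B3LYP-D3(BJ)/def2-SVP in the gas phase was 0.8 kcal/mol too low, which counts as a hit.

Must the count start at the separated molecules? A second starting point gives a 27.8 kcal/mol barrier at ωB97M-V/def2-TZVP//B3LYP-D3(BJ)/def2-SVP in the gas phase, in electronic energy, above the complex of the two partners. How far apart do the two zeros lie at the level that made the geometries? Counted from the complex of the two partners the barrier in electronic energy at B3LYP-D3(BJ)/def2-SVP in the gas phase is 6.5 kcal/mol higher than counted from the separated molecules. Keep basis-set superposition in mind: with a double-zeta basis, partners that sit close use each other's basis functions, so the complex and the saddle point both come out a few kcal/mol too low relative to the separated molecules.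

Does the height depend on the method once the structures are left untouched? With the saddle point and the minima on both sides kept as optimised at B3LYP-D3(BJ)/def2-SVP, the barrier in electronic energy above the separated molecules in the gas phase comes to 15.9 kcal/mol at B3LYP-D3(BJ)/def2-SVP, 19.6 kcal/mol at B3LYP-D3(BJ)/def2-TZVP, 22.9 kcal/mol at M06-2X/6-311+G(d,p) and 22.8 kcal/mol at ωB97M-V/def2-TZVP. What does each move away from the geometry's own level amount to? Going from B3LYP-D3(BJ)/def2-SVP to B3LYP-D3(BJ)/def2-TZVP//B3LYP-D3(BJ)/def2-SVP, in electronic energy in the gas phase, raises the barrier, counted from the separated molecules, by 3.7 kcal/mol. Going from B3LYP-D3(BJ)/def2-SVP to M06-2X/6-311+G(d,p)//B3LYP-D3(BJ)/def2-SVP, in electronic energy in the gas phase, raises the barrier, counted from the separated molecules, by 7.0 kcal/mol.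

Does a surrounding continuum alter the count? At B3LYP-D3(BJ)/def2-SVP, in electronic energy, a conductor-like polarizable continuum model of acetonitrile in place of the gas phase raises the barrier, counted from the separated molecules, by 2.3 kcal/mol, and at B3LYP-D3(BJ)/def2-SVP, in electronic energy, the SMD (solvation model based on density) continuum model of acetonitrile in place of the gas phase raises the barrier, counted from the separated molecules, by 1.2 kcal/mol. Two further models complete the check: at B3LYP-D3(BJ)/def2-SVP, in electronic energy, a conductor-like polarizable continuum model of toluene in place of the gas phase raises the barrier, counted from the separated molecules, by 1.3 kcal/mol, and at B3LYP-D3(BJ)/def2-SVP, in electronic energy, the SMD (solvation model based on density) continuum model of toluene in place of the gas phase moves the barrier, counted from the separated molecules, by 0.1 kcal/mol: the two values count as about the same.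

Where does the step lead? The path closes with a reaction energy of -74.8 kcal/mol at ωB97M-V/def2-TZVP//B3LYP-D3(BJ)/def2-SVP in the gas phase, in electronic energy, between the minima at the two ends of the path. The geometry's own level returns a reaction energy of -71.8 kcal/mol at B3LYP-D3(BJ)/def2-SVP in the gas phase, in electronic energy, between the minima at the two ends of the path. The calculation also reports a reaction energy of -79.9 kcal/mol at ωB97M-V/def2-TZVP//B3LYP-D3(BJ)/def2-SVP in the gas phase, in electronic energy, between the separate, relaxed molecules of the two sides. The blind forecast of -62.0 kcal/mol for the reaction energy in electronic energy between the separate, relaxed molecules of the two sides at ωB97M-V/def2-TZVP//B3LYP-D3(BJ)/def2-SVP in the gas phase was 17.9 kcal/mol too high.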